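Here is what the forecaster saw first: `O=C(C(F)(F)F)/[CH:8]=[CH:5]\[CH2:7][O:4][C:3](C(F)(F)F)=[NH:2]>>O=C(C(F)(F)F)[C@H:8]([NH:2][C:3](C(F)(F)F)=[O:4])[CH:5]=[CH2:7]`. As drawn, from left to right, this step is a [3,3]-sigmatropic rearrangement of an allylic imidate to an amide (the Overman type). I read the drawing one bond at a time. N2-C8 forms. O4-C7 breaks. C3-O4 rises to a double bond. N2-C3 drops to a single bond. C7-C5 rises to a double bond. C5-C8 drops to a single bond. N2 is joined to C3, C3 to O4, O4 to C7, C7 to C5 and C5 to C8, so the new bond N2-C8 closes a ring of six atoms. I check the groups next. C3 bears a trifluoromethyl group. C8 bears a ketone carbonyl, and that carbonyl bears a second trifluoromethyl group.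

The forecaster thought that two groups would speed the step relative to a plain imidate. The trifluoromethyl group on C3 should pull electron density from the imidate. O4 should then be a better leaving partner. The forecaster expected the carbon-oxygen bond to loosen readily. The forecaster mistakenly took the ketone on C8 to make that carbon the electron-poor end of the alkene, which in this enone is the β carbon, C5. On that mistaken premise, C8 would be a good acceptor for the lone pair on N2. The forecaster guessed a barrier from those two features.

The forecaster pictured a polar forming bond between N2 and C8. It expected a clear stretch in O4-C7, short of a complete break. The forecaster guessed a length for each of these two bonds from that picture. The forecaster judged the transition state to be central.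

Now I go to the calculation, and I take the energy first. I need the convention: unless something else is named, an energy here is an electronic energy at ωB97M-V/def2-TZVP on geometries from B3LYP-D3(BJ)/def2-SVP in the gas phase and a barrier is counted from the minimum at the reactant end of the path. How high is the step? The climb comes out as a 42.6 kcal/mol barrier at ωB97M-V/def2-TZVP//B3LYP-D3(BJ)/def2-SVP in the gas phase, in electronic energy, above the minimum at the reactant end of the path. The blind forecast of 24.0 kcal/mol for the barrier in electronic energy above the minimum at the reactant end of the path at ωB97M-V/def2-TZVP//B3LYP-D3(BJ)/def2-SVP in the gas phase lies 18.6 kcal/mol under the calculated value. What separates the two ends? Next comes a -4.6 kcal/mol reaction energy at ωB97M-V/def2-TZVP//B3LYP-D3(BJ)/def2-SVP in the gas phase, in electronic energy, between the minima at the two ends of the path.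

I move on to the geometry and start with the breaking bond. The calculation has O4-C7 measuring 1.43 Å at the reactant end of the path. Then I find O4-C7 measuring 2.00 Å at the transition state. The forecast of 1.95 Å for O4-C7 is 0.05 Å shorter than the calculated value and counts as a hit. For the forming bond I take N2-C8 measuring 1.46 Å at the product end of the path. Then comes N2-C8 measuring 2.14 Å at the transition state. The forecast of 2.15 Å for N2-C8 is 0.01 Å longer than the calculated value and counts as a hit. The reacting atoms form a ring of six atoms at the transition state, and that ring is a chair.

How far has each bond come? I fix the scale: bond orders are Wiberg bond orders in the IAO basis and charges are IAO charges, at B3LYP-D3(BJ)/def2-SVP. The saddle point carries an N2-C8 bond order of 0.32 at the transition state and an O4-C7 bond order of 0.36. On the carbon-oxygen side of the ring I note a C3-O4 bond order of 1.42 and an N2-C3 bond order of 1.51. On the allyl side I note a C7-C5 bond order of 1.42 and a C5-C8 bond order of 1.43.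

I look at two atoms of the ring for their charges. On C8 I find a charge of -0.22 e on C8 at the reactant end of the path, then a charge of -0.08 e on C8 at the transition state. On O4 I find a charge of -0.32 e on O4 at the reactant end of the path, then a charge of -0.40 e on O4 at the transition state.

Now the progress of the two main bonds. N2-C8 has covered 33% of the way to its product bond order. O4-C7 has covered 61% of the way to its product bond order. At the transition state, N2-C8 is less advanced than O4-C7. The two bonds also have a synchronicity of 0.71 at the transition state. Along the path the bonds change in one stage. The two forming and breaking bonds have made 47% of their change in bond order on average at the transition state. The blind forecast that the transition state would be central holds: this is a central transition state.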